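In the nitrile oxide `FC(F)(F)[C:3]#[N+:7][O-:1]` the reacting carbon C3 bears the trifluoromethyl group and is triply bonded to N7, which carries the formal positive charge; O1, at the other end, carries the negative one. In the quinone `O=C1C=C(Br)C(=O)[CH:9]=[CH:4]1` the reacting alkene C9-C4 has a hydrogen on each carbon and a carbonyl group next to each. The two carbonyl groups differ in their other neighbour. The carbonyl carbon next to C9 is bonded to the ring carbon that bears bromine, while the one next to C4 is bonded to an unsubstituted ring carbon. The brominated double bond of the quinone takes no part.

The product `O=C1C=C(Br)C(=O)[C@H:9]2[C:3](C(F)(F)F)=[N:7][O:1][C@@H:4]12` tells which bonds must change. C3-C9 forms and O1-C4 forms, so a ring of five atoms is fused onto the six-membered carbocycle. C3-N7 drops to a double bond, and C9-C4 drops to a single bond. At the saddle point the reacting atoms O1, N7, C3, C9 and C4 form a ring of five atoms.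

The saddle point and the minima on both sides were optimised once; every other level enters as an energy evaluation on those structures. As for the convention, the level is B3LYP-D3(BJ)/def2-SVP in the gas phase and the energies are given in electronic energy, unless something else is named; a barrier is counted from the separated molecules. How high is the barrier, and what does a change of level do to it? What belongs to the dispersion term?

The shifts come before the barriers themselves. On the dispersion correction, at B3LYP-D3(BJ)/def2-SVP, in electronic energy, the D3(BJ) dispersion term lowers the barrier, counted from the separated molecules, by 8.2 kcal/mol. With the other basis set, going from B3LYP-D3(BJ)/def2-SVP to B3LYP-D3(BJ)/6-31G(d)//B3LYP-D3(BJ)/def2-SVP, in electronic energy in the gas phase, lowers the barrier, counted from the separated molecules, by 1.6 kcal/mol. For the next level in the series, going from B3LYP-D3(BJ)/def2-SVP to M06-2X/def2-TZVP//B3LYP-D3(BJ)/def2-SVP, in electronic energy in the gas phase, raises the barrier, counted from the separated molecules, by 8.1 kcal/mol. Finally, going from B3LYP-D3(BJ)/def2-SVP to ωB97X-D/def2-SVP//B3LYP-D3(BJ)/def2-SVP, in electronic energy in the gas phase, raises the barrier, counted from the separated molecules, by 3.7 kcal/mol.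

Now the barriers. For this cycloaddition, keeping the structures of the saddle point and of the minima on both sides as B3LYP-D3(BJ)/def2-SVP gave them, the barrier in electronic energy above the separated molecules in the gas phase is 5.5 kcal/mol at B3LYP-D3(BJ)/def2-SVP, 13.7 kcal/mol at B3LYP/def2-SVP, 3.9 kcal/mol at B3LYP-D3(BJ)/6-31G(d), 13.6 kcal/mol at M06-2X/def2-TZVP and 9.1 kcal/mol at ωB97X-D/def2-SVP.

The reaction energies form a separate set, taken in the same sequence of levels. The geometry's own level yields a reaction energy in electronic energy between the separate, relaxed molecules of the two sides at B3LYP-D3(BJ)/def2-SVP in the gas phase that comes to -37.6 kcal/mol. Removing the dispersion term leaves a reaction energy in electronic energy between the separate, relaxed molecules of the two sides at B3LYP/def2-SVP//B3LYP-D3(BJ)/def2-SVP in the gas phase that comes to -30.1 kcal/mol. The other basis set leads to a reaction energy in electronic energy between the separate, relaxed molecules of the two sides at B3LYP-D3(BJ)/6-31G(d)//B3LYP-D3(BJ)/def2-SVP in the gas phase that comes to -40.9 kcal/mol. Next comes a reaction energy in electronic energy between the separate, relaxed molecules of the two sides at M06-2X/def2-TZVP//B3LYP-D3(BJ)/def2-SVP in the gas phase that comes to -41.1 kcal/mol. The series closes with a reaction energy in electronic energy between the separate, relaxed molecules of the two sides at ωB97X-D/def2-SVP//B3LYP-D3(BJ)/def2-SVP in the gas phase that comes to -44.6 kcal/mol.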